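`C1O[C:8]1=[O:7].C[CH2:9][CH2:4][NH2:5]`

Six atoms make up the ring in which everything changes at the saddle point: H5, N5, C4, C9, C8 and O7. The partners are the amine `CCCN`, with labels `C[CH2:9][CH2:4][NH2:5]`, and the small cyclic ester `O=C1CO1`, with labels `C1O[C:8]1=[O:7]`. In the amine, N5 carries H5 and is bonded to C4, and C4 is bonded to C9, which bears the terminal methyl group. In the other molecule, C8 is the carbonyl carbon of a three-membered ring and O7 is its carbonyl oxygen.

Going round the ring, the changes can be read off the drawn structures. The N5-H5 bond breaks and the O7-H5 bond forms, which moves the hydrogen from nitrogen to oxygen. The C4-C9 bond breaks and the C8-C9 bond forms, which hands the ethyl group over to the carbonyl carbon. C4-N5 rises to a double bond, and C8-O7 drops to a single bond. What leaves is the imine `C=N`; what remains is the epoxide `C[CH2:9][C:8]1([OH:7])CO1`, with a hydroxyl group and an ethyl group on C8.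

All structures along this step, the saddle point and the minima on both sides, were optimised at B3LYP-D3(BJ)/def2-SVP; any other level is a single point on those structures. How high is the barrier of such a step, which splits a carbon-carbon bond of a plain amine? And how does the number differ from one level to another?

A convention comes before the energies: the level is B3LYP-D3(BJ)/def2-SVP in the gas phase and the energies are given in electronic energy, unless something else is named; a barrier is counted from the separated molecules. For the climb to the saddle point, the barrier in electronic energy above the separated molecules in the gas phase, always with the saddle point and the minima on both sides as optimised at B3LYP-D3(BJ)/def2-SVP, comes to 61.5 kcal/mol at B3LYP-D3(BJ)/def2-SVP, 68.3 kcal/mol at B3LYP/def2-SVP and 70.0 kcal/mol at ωB97M-V/def2-TZVP.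

The reaction energies are a separate matter. The geometry's own level yields a reaction energy in electronic energy between the separate, relaxed molecules of the two sides at B3LYP-D3(BJ)/def2-SVP in the gas phase that comes to 10.0 kcal/mol. With the dispersion term left out, the result is a reaction energy in electronic energy between the separate, relaxed molecules of the two sides at B3LYP/def2-SVP//B3LYP-D3(BJ)/def2-SVP in the gas phase that comes to 10.4 kcal/mol. The remaining level returns a reaction energy in electronic energy between the separate, relaxed molecules of the two sides at ωB97M-V/def2-TZVP//B3LYP-D3(BJ)/def2-SVP in the gas phase that comes to 7.8 kcal/mol.

Now the shifts in the barrier against the geometry's own level. As for the dispersion term, at B3LYP-D3(BJ)/def2-SVP, in electronic energy, the D3(BJ) dispersion term lowers the barrier, counted from the separated molecules, by 6.8 kcal/mol. As for the remaining level, in electronic energy in the gas phase, the change from B3LYP-D3(BJ)/def2-SVP to ωB97M-V/def2-TZVP//B3LYP-D3(BJ)/def2-SVP raises the barrier, counted from the separated molecules, by 8.5 kcal/mol.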